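Student: What happens in `[NH:3]=[NH:4].C/[N:5]=[CH:9]/c1ccc(F)cc1>>C[NH:5][CH2:9]c1ccc(F)cc1.[N:3]#[N:4]`, how high is its barrier, and what does its transition state look like?

Tutor: The forecaster thought at once of one cyclic movement in which H3 would go from N3 to C9 and H4 would go from N4 to N5. It reasoned that the nitrogen pair left behind would collapse to dinitrogen. Before we follow that thought any further, let us fix what we are looking at.

The step drawn here, read from left to right, is a transfer of two hydrogens from cis-diimide to an imine.

Partner A is `[NH:3]=[NH:4]`, which bears H4, N3, N4 and H3, and partner B is `C/[N:5]=[CH:9]/c1ccc(F)cc1`, which bears N5 and C9. Read the drawing with me. In partner A a double bond joins N3 and N4, and each of these atoms bears one hydrogen: H3 on N3 and H4 on N4. Partner B has a double bond between C9 and N5, with a methyl group on N5 and a para-fluorophenyl ring on C9. On the product side N5 bears the former H4 and C9 bears the former H3, a single bond joins C9 and N5, and N3 and N4 stand alone with a triple bond between them. The bonds that must form are H3-C9 and H4-N5. The bonds that must break are H3-N3 and N4-H4.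

Now back to the forecast. The forecaster reasoned that the imine would be polarized, with its nitrogen negative and its carbon positive. It argued that the basic N5 should pull H4 as a proton while C9 should take H3 in a hydride-like sense. It concluded that the two transfers would be imperfectly synchronous. For the barrier, it reasoned that the polarized double bond and the conjugation of the ring with C9 should bring the value down from that of a simple double bond. It guessed one value for that barrier above the complex of the two partners. The forecaster guessed a length for the forming H4-N5 and a length for the breaking N4-H4. It concluded that the transition state would be central overall.

Now to the calculation, taken one question at a time. Before any bond changes, the frontier orbitals of the two partners can be set side by side. The gap from the HOMO of partner A to the LUMO of partner B at B3LYP-D3(BJ)/def2-SVP, 5.2 eV, and the gap from the HOMO of partner B to the LUMO of partner A at B3LYP-D3(BJ)/def2-SVP, 5.1 eV, are about the same.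

Next come the two bonds that must break. The path opens with H3-N3 at 1.06 Å at the reactant end of the path and N4-H4 at 1.06 Å. Stay with H4 and go to the saddle point, where the optimised structure has N4-H4 at 1.20 Å at the transition state. The forecast of 1.22 Å for N4-H4 is 0.02 Å longer than the calculated value and counts as a hit.

That same hydrogen is heading for N5, and the saddle point has H4-N5 at 1.39 Å. The forecast of 1.30 Å for H4-N5 is 0.09 Å shorter than the calculated value and counts as a hit. For scale, the calculation ends the path with H4-N5 at 1.02 Å at the product end of the path.

Now take H3, the hydrogen bound for C9. The saddle point shows H3-N3 at 1.14 Å at the transition state and H3-C9 at 1.70 Å, and the path ends with H3-C9 at 1.11 Å at the product end of the path. Set the two breaking bonds side by side. N4-H4 at the transition state, 1.20 Å, is longer than H3-N3, 1.14 Å.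

Lengths are one measure, and a second one comes in here. By bond order is meant the Wiberg bond order in the IAO basis, by charge the IAO charge, at B3LYP-D3(BJ)/def2-SVP. Take the bonds that are breaking. The bond order of H3-N3 at the transition state, 0.71, is larger than that of N4-H4, 0.58. Then take the bonds that are being made. The bond order of H4-N5 at the transition state, 0.33, is larger than that of H3-C9, 0.19. Between the heavy atoms the saddle point shows a bond order of 2.21 for N3-N4 at the transition state and a bond order of 1.50 for C9-N5. Between the partners, partner A has given up 0.10 e of charge at the transition state, and partner B has taken up 0.10 e of charge at the transition state.

How many stages does the path have? The path runs in one stage.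

So how far has each bond come at the saddle point? Follow H3 across its two bonds. H3-N3 has made 20% of its change in bond order at the transition state, and H3-C9 has made 18% of its change in bond order. H3-N3 and H3-C9 are about equally far along at the transition state. Then follow H4 in the same way. N4-H4 has made 31% of its change in bond order at the transition state, and H4-N5 has made 31% of its change in bond order. N4-H4 and H4-N5 are about equally far along at the transition state. Across the step, the four forming and breaking bonds have made 25% of their change in bond order on average at the transition state. The blind forecast that the transition state would be central does not hold: the saddle point is early.

That leaves the energy, the part of your question we have saved for the end. Barriers are counted from the complex of the two partners; unless something else is named they are given in electronic energy, in the gas phase, at B3LYP-D3(BJ)/def2-TZVP//B3LYP-D3(BJ)/def2-SVP. Take the overall balance of the step, where the calculation arrives at a reaction energy in electronic energy between the minima at the two ends of the path at B3LYP-D3(BJ)/def2-TZVP//B3LYP-D3(BJ)/def2-SVP in the gas phase that comes to -60.1 kcal/mol. Then comes the climb from the complex to the saddle point, and for it the calculation gives a barrier of 5.9 kcal/mol in electronic energy above the complex of the two partners at B3LYP-D3(BJ)/def2-TZVP//B3LYP-D3(BJ)/def2-SVP in the gas phase. The blind forecast of 23.0 kcal/mol for the barrier in electronic energy above the complex of the two partners at B3LYP-D3(BJ)/def2-TZVP//B3LYP-D3(BJ)/def2-SVP in the gas phase lies 17.1 kcal/mol over the calculated value.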